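Notes to self on this ring closure, structures as drawn: `[c:4]1c2c(c3c([C@@]4(C(=O)C(=C(C=C4O3)O)C(C)=O)C)c1OC[CH:2]=[CH2:3])C(=O)N([C@H](O2)OC)C(NCc1ncccc1)=O>>[C@@H]1(Oc2c(c3OC4[C@](C)(c3c3OC[C@@H:2]([c:4]32)[CH2:3])C(=O)C(=C(O)C=4)C(=O)C)C(=O)N1C(NCc1ncccc1)=O)OC`. C4 is a ring carbon of the benzene ring, with an open valence and no hydrogen. One neighbour of C4 carries the allyloxy group; the other neighbour carries the oxygen of the ring that holds the methoxy-bearing carbon. In the allyl group, C2 is the inner alkene carbon, bonded to the oxygen-bearing methylene, and C3 is the terminal methylene. The tether from C4 to C2 runs through the neighbouring ring carbon, the ether oxygen and that methylene. The rest of the skeleton, with the acetyl group, the methoxy group and the pyridine ring, is drawn identically on both sides.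

What has to change? C2-C4 forms, and C3-C2 becomes single, leaving the open valence on C3 in the product. Nothing is drawn as breaking. As drawn, the step is a closure of a five-membered ring by an aryl radical at an allyl group.

Questions for the transition state: how far apart are C2 and C4 there, and how much has C3-C2 stretched? The computed structure has C2-C4 of length 2.39 Å in the transition state, alongside C3-C2 at 1.34 Å in the transition state. For comparison, the alkene in the reactant has a C3-C2 distance of 1.32 Å at the reactant end. The product has C3-C2 at 1.49 Å at the product end of the path, next to C2-C4 at 1.52 Å at the product end.

On to the energies: counting starts at the path's first minimum, in gas-phase free energy (1 atm, 298 K, Grimme's treatment of low modes). Behind both energies and geometries stands the neural network potential OrbMol v2. How high is the climb to this transition state? The ring closure comes with a barrier of 2.8 kcal/mol. And where does the step finish? The closure comes out with a reaction energy of -36.1 kcal/mol, from the first minimum to the last. The barrier comes from a single starting conformer. The potential was fitted to ωB97M-V/def2-TZVPD.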